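`[CuH:3]<-1<-2(<-[CH2:1]=[CH:4]1COc1c3ncn(c3ncn1)[C@@H]1COc3c(cccc3)CO1)<-[P](C)(CCC[P]2(C)C)C`

Next to copper Cu3 stand the hydride H3, the alkene C1-C4 and a chelating pair of phosphorus donors, as this step sets out: `[CuH:3]<-1<-2(<-[CH2:1]=[CH:4]1COc1c3ncn(c3ncn1)[C@@H]1COc3c(cccc3)CO1)<-[P](C)(CCC[P]2(C)C)C>>[Cu:3]<-1([CH2:1][CH2:4]COc2ncnc3n([C@H]4OCc5ccccc5OC4)cnc32)<-[P](C)(CCC[P]1(C)C)C`. Arrows mark ligand atoms that lend electrons to the metal, and neighbouring carbons with arrows are held side-on as one unit. The ligands on Cu3 at the start include bis(dimethylphosphino)propane. That chelate closes a ring through copper and remains on the metal in the final form, where Cu3 holds C1 by a single bond. C1 begins as the terminal carbon of the alkene, carrying hydrogens only, while C4 carries one hydrogen and a methylene group. That methylene leads through an oxygen to a fused aromatic ring system containing nitrogen, which in turn carries a benzo-fused ring with oxygen atoms. The step is the shift of a hydride from copper to the inner carbon of a bound alkene. As drawn, C4-H3 forms, and Cu3-H3 and Cu3-C4 break. The moving atoms are H3, C4, C1 and Cu3. After the step, C4 holds the new hydrogen, C1-C4 is a single bond, and copper carries an alkyl group through C1. This is a single step of the cycle, from a complex taken as already formed. The drawing leaves some questions open. Which way does the hydride add across C1-C4? The direction of addition was fixed by the drawing and not found by the calculation, and the direction with Cu3 on C4 is not told here. Could another group of the molecule take the hydride before the alkene does? Whether the hydride would take another group of the molecule first was not examined. Which spin state applies? All three points were treated with paired spins, as a singlet. The origin of energies and geometries is the neural network potential OrbMol v2; the potential was trained to reproduce ωB97M-V/def2-TZVPD, and geometries and energies carry a correction from a small network, which learned at that level from related steps but from none that leave copper on the end carbon. What happens at the metal as the hydride leaves? In the starting form Cu3-H3 is 1.58 Å, at the top of the barrier 1.62 Å. Cu3-C4 goes from 2.15 Å in the starting form to 2.10 Å at the top of the barrier. What becomes of the alkene? C4-C1 is 1.36 Å in the starting form and 1.42 Å at the top of the barrier. How far along is the new bond? C4-H3 is 1.64 Å at the top of the barrier. What of the final form? No bond lengths are given for the end, as too few were checked. How much energy does the step take, and where does it end? Counting starts at the starting form, with gas-phase electronic energy. The step has to climb a barrier that comes to 9.7 kcal/mol. One initial conformer lies behind the barrier. The second minimum sits 17.7 kcal/mol below the first. The same profile gives a return barrier of 27.4 kcal/mol. Zero-point energy is left out of the electronic energies, and a hydrogen moves in this step.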